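What happens to the atoms when this amine borane meets this imine, and what barrier does the step have?

Start from the drawing: `[BH3-:7][NH3+:8].C[C:1](C)=[N:9]c1ccoc1>>[BH2:7][NH2:8].C[CH:1](C)[NH:9]c1ccoc1`. As drawn, from left to right, this step is a transfer of two hydrogens from an amine borane to an imine.

In the amine borane, B7 and N8 are joined by a single bond. B7 carries three hydrogens, H7 among them, and a negative formal charge. N8 carries three hydrogens, H8 among them, and a positive formal charge. In the imine, C1 carries two methyl groups and a double bond to N9. The one further substituent on N9 is a furan ring, a five-membered ring with one oxygen, joined through a ring carbon one atom removed from that oxygen. Neither C1 nor N9 bears a hydrogen.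

On the boron side, B7-H7 breaks and H7-C1 forms. On the nitrogen side, H8-N8 breaks and H8-N9 forms. C1-N9 drops to a single bond. In the products, C1 bears the former H7 and N9 bears the former H8, while B7 and N8 each bear two hydrogens and no formal charge.

B3LYP-D3(BJ)/def2-SVP, gas phase, for energies, geometries and harmonic frequencies alike; in this class two molecules meet at the saddle point, and both barriers count from the separated molecules. To the electronic barrier is added the change in zero-point energy, the energy that a molecule's vibrations keep even at absolute zero. This step's barrier is 5.4 kcal/mol in electronic energy and 4.2 kcal/mol with zero-point energy: a correction of -1.2 kcal/mol. Over 78 counted steps of the class: a median correction of -1.3 kcal/mol, -1.9 kcal/mol to -0.8 kcal/mol for four in five; this step's correction lies inside that range. With 1.3 kcal/mol taken off, the electronic barrier met the barrier with zero-point energy within 0.6 kcal/mol in at least four of five counted steps; the same serves for a further step of the class. What the median correction gives here, 4.1 kcal/mol, misses the computed 4.2 kcal/mol by 0.1 kcal/mol: inside the margin.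

How often such an estimate holds was counted on some computed cases of the class; for further cases it may hold less often.

B3LYP-D3(BJ)/def2-SVP puts this step's electronic barrier too low: on the same geometries ωB97M-V/def2-TZVP gives 13.2 kcal/mol.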